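`COC[C:2][F:8].C1CC1[SiH3:6]`

You have three bonds to deal with here, C2-Si6, C2-H6 and Si6-H6, and they belong to `COC[C:2][F:8].C1CC1[SiH3:6]>>COC[C@@H:2]([F:8])[SiH2:6]C1CC1`. The step drawn here, read from left to right, is an insertion of a singlet carbene into the Si-H bond of a hydrosilane. What stands on the left? You have two molecules: the carbene `COC[C:2][F:8]`, with C2 as its carbene carbon, and the hydrosilane `[SiH3:6]C1CC1`, with Si6 as its silicon and H6 as one of the three hydrogens on it. What stands on the right? You have one molecule, `COC[C@@H:2]([F:8])[SiH2:6]C1CC1`. Which bonds are new there? C2-Si6 forms, joining the carbene carbon to the silicon, and C2-H6 forms as well. Which bond is gone? Si6-H6 breaks, and H6 stands on carbon in the product. What sits at the reacting atoms? At C2 you find the fluorine F8 and a methoxymethyl group; at Si6 you find a cyclopropyl ring and two further hydrogens. In the product C2 carries four different groups, and the drawing gives it one definite configuration.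

Both reaction energies are differences between the separate, relaxed molecules of the two sides, product side less reactant side; in this class two molecules become one; energies, geometries and harmonic frequencies alike come from B3LYP-D3(BJ)/def2-SVP, gas phase. The electronic reaction energy of this step, -87.4 kcal/mol, becomes -81.7 kcal/mol with zero-point energy: the correction amounts to +5.7 kcal/mol. Joining two molecules into one turns part of their free motion into vibrations; each vibration holds zero-point energy even at absolute zero, and the product side carries more of that energy. Taking every class together, over 22,029 computed steps in which two molecules become one, none larger than 28 non-hydrogen atoms, the median of the corrections is +4.5 kcal/mol and four in five fall between +3.4 kcal/mol and +5.6 kcal/mol; without a class to go by, the estimate is the electronic reaction energy plus 4.5 kcal/mol, give or take 1.1 kcal/mol. That margin comes from the classes counted, most of them cycloadditions, and holds less often outside them. Narrowed to this class (39 counted steps) the median correction is +5.0 kcal/mol and four in five fall between +4.4 kcal/mol and +5.6 kcal/mol; this step's own correction lies over that range. The reaction energy with zero-point energy of a further step of this class is estimated by its electronic reaction energy plus 5.0 kcal/mol, the margin being 0.6 kcal/mol, as far as that range reaches from the median; neither margin says how accurate a reaction energy is at this level: each measures the spread of the correction. Worked on this step, the rule by the count of molecules gives -82.9 kcal/mol; computed: -81.7 kcal/mol; 1.2 kcal/mol apart, outside the count's margin of 1.1 kcal/mol. The class's rule on this step: -87.4 kcal/mol plus 5.0 kcal/mol gives -82.4 kcal/mol, 0.7 kcal/mol from the computed -81.7 kcal/mol, outside the class's margin of 0.6 kcal/mol; the nearer estimate is the class's.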